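`C[C:11]([OH:3])([CH2:9]N)[CH:10]1C[C:1]1(C)C>>C[C:11](=[O:3])[C@@H:10](C[CH:1](C)C)[CH2:9]N` is the first reaction and `C[CH:12](C)[C:13](=O)[C:8](N)=[CH2:4]>>C[CH:12](C)[C:8]1(N)[C:13](=O)[CH2:4]1` is the second reaction. Which has the higher barrier, the opening of a cyclopropane ring by a hydroxyl hydrogen that goes over to carbon, or the closing of an amino enone to a cyclopropanone by the shift of an isopropyl group, and is the answer one and the same in electronic energy and in free energy?

Start with the first reaction and its starting material, `C[C:11]([OH:3])([CH2:9]N)[CH:10]1C[C:1]1(C)C`. It is an amino alcohol hung on a cyclopropane. The three-membered ring is made of C1, C10 and an unlabelled methylene group. C1 carries two methyl groups. C10 carries one hydrogen and the carbinol carbon C11. C11 is a tertiary alcohol centre with four neighbours: a methyl group, the hydroxyl oxygen O3 with its hydrogen H3, the aminomethyl carbon C9 and the ring carbon C10. The primary amino group sits on C9 and is a bystander. Counted off the drawing, this molecule has seventeen bonds to hydrogen: nine in the three methyl groups, two in the ring methylene, one on C10, two on C9, two on nitrogen and one on O3.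

Three bonds break. O3-H3 breaks, and the hydroxyl hydrogen is set free. C1-C10 breaks, and the cyclopropane opens. C11-C9 breaks, and the aminomethyl group comes off the carbinol carbon. Two bonds form. C1-H3 forms, and the hydrogen from oxygen ends up on the carbon with the two methyl groups. C10-C9 forms, and the aminomethyl group lands on the neighbouring carbon. C11-O3 rises to a double bond. At the transition state the reacting atoms form a ring of six atoms. The product `C[C:11](=[O:3])[C@@H:10](C[CH:1](C)C)[CH2:9]N` is an open-chain amino ketone. C11 is now the carbonyl carbon of a methyl ketone. C10 is drawn as a stereocentre that bears the acetyl group, the aminomethyl group and an isobutyl group, and C1 is the methine carbon of that isobutyl group. New at the end are the carbonyl group and a carbon-hydrogen bond at C1; gone are the ring and the hydroxyl group.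

The second reaction starts from `C[CH:12](C)[C:13](=O)[C:8](N)=[CH2:4]`, an enone with an amino group on the double bond. C8 is the inner carbon of the alkene: it bears the amino group, is doubly bonded to the terminal methylene C4 and singly bonded to the carbonyl carbon C13. On the other side of C13 stands the isopropyl group, joined through its methine carbon C12. One bond breaks: C12-C13 breaks, and the isopropyl group leaves the carbonyl carbon. Two bonds form. C12-C8 forms, and the isopropyl group arrives on the carbon that holds the amino group. C13-C4 forms, and a three-membered ring is made. C8-C4 drops to a single bond. At the transition state the reacting atoms form a ring of four atoms. The product `C[CH:12](C)[C:8]1(N)[C:13](=O)[CH2:4]1` is a cyclopropanone whose ring consists of C8, C13 and C4, with the oxygen still on C13 and with C8 carrying both the amino group and the isopropyl group. This molecule has eleven bonds to hydrogen: six in the two methyl groups, one on C12, two on C4 and two on nitrogen, and each hydrogen stays on its own atom across the arrow.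

Some things are shared. Each molecule has a primary amino group that stays what it is, and in each a carbon group moves from one carbon to the carbon next door: the aminomethyl group away from the carbon that becomes a carbonyl carbon, the isopropyl group away from a carbon that already is one. Other things run opposite ways. One reaction uses up a three-membered ring and makes a carbonyl group; the other makes such a ring, keeps its carbonyl group and uses up an alkene.

Going by the bonds just named, one or more of the bonds that form or break in the first reaction end at a hydrogen atom, in the second reaction none does; both start from one molecule and end as one. The level is ωB97M-V/def2-TZVP on geometries from B3LYP-D3(BJ)/def2-SVP in the gas phase throughout; each barrier is counted from the minimum at the reactant end of the path. Temperature 298.15 K; zero-point and thermal terms from a frequency calculation at B3LYP-D3(BJ)/def2-SVP. The barrier of the first reaction, kind by kind, in kcal/mol: 78.2 (electronic energy), 73.6 (with zero-point energy), 73.6 (enthalpy), 73.7 (free energy, harmonic, 1 atm), 73.6 (free energy, low modes after Grimme, 1 M). From electronic energy to free energy, the second reaction's barrier in kcal/mol reads 77.3 (electronic energy), 75.0 (zero-point energy added), 74.6 (enthalpy), 75.9 (free energy, harmonic, 1 atm), 75.4 (free energy, low modes after Grimme, 1 M). From 1 atm to 1 M neither free-energy barrier moves: in each reaction one species becomes one saddle point. The low modes' treatment after Grimme moves the first reaction's barrier by -0.1 and the second's by -0.5 kcal/mol in the last step, apart from the standard state.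

Between the ring opening with its hydrogen transfer and the ring closure with its isopropyl shift, the calculation finds that in electronic energy the two barriers lie within 1.0 kcal/mol of each other; in free energy (low modes after Grimme, 1 M) the second reaction's is the higher by 1.8 kcal/mol. For the transfer of the hydroxyl hydrogen to carbon, -4.6 kcal/mol is the first reaction's zero-point step; the 107 reactions from one molecule, where a hydrogen goes from oxygen to carbon, have a median of -4.3, with the first tenth at -5.5 and the last at -3.0 kcal/mol: it lies between the two tenths. Turning to the isopropyl shift that makes the cyclopropanone, the second reaction's zero-point step, -2.3 kcal/mol, lies between the first and the last tenth of the 2,894 reactions from one molecule with no hydrogen among the atoms whose bonds form or break, whose changing bonds close a ring of four: median -1.9, first and last tenth -3.3 and -0.8 kcal/mol. Side by side, for the hydrogen transfer and the isopropyl shift, zero-point energy shifts the first reaction's barrier by -4.6 and the second reaction's by -2.3 kcal/mol; 2.3 kcal/mol lies between the two steps, and the lower one is the first reaction's. By the count of bonds to hydrogen in the amino alcohol and in the amino enone, above 2,500 cm-1 the first reaction has seventeen modes in the reactant and sixteen at the saddle point, the second eleven and eleven; in both the first count equals the number of bonds to hydrogen atoms. Sorted the same way for the ring opening and the ring closure, the modes above 2,500 cm-1 move the first reaction's barrier by -5.6 and the second's by -0.6 kcal/mol: the first reaction's part is the lower by 5.0 kcal/mol; all other modes together move the first's by +1.0 and the second's by -1.7 kcal/mol. Set beside other pairs built like the hydrogen transfer and the isopropyl shift, the zero-point step is the lower where a hydrogen is among the atoms whose bonds form or break, as in 79 of 100 pairs of this kind. The modes above 2,500 cm-1 are the stretches of the bonds to hydrogen; in the first reaction the hydrogen whose bond breaks has no such stretch at the saddle point, and that stretch's zero-point energy comes off the barrier.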